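I start with the bonds, and I read them off this drawing: `CC/[CH:3]=[CH:8]/[CH:2]=[CH2:1].O=C[C:4](F)=[CH2:7]>>CC[C@H:3]1[CH:8]=[CH:2][CH2:1][C@:4](F)(C=O)[CH2:7]1`. Two bonds form: C1-C4 and C3-C7. C2-C8 rises to a double bond. C1-C2 drops to a single bond. C8-C3 drops to a single bond, and so does C4-C7. C3 carries the ethyl group. C4 carries the fluorine and the formyl group. In the product, C1, C2, C8, C3, C7 and C4 make up a ring of six atoms. As drawn, from left to right, this step is a Diels-Alder reaction.

Now the saddle point. It is exo, with the formyl group as reference group, and it is s-cis. The reacting atoms form a ring of six atoms there. The saddle point and the minima on both sides were optimised at B3LYP-D3(BJ)/def2-SVP. Every other level I take up is a single point on those geometries.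

I want three things. How high is the barrier at the geometry's own level? How high is it at each other level? What does the reaction energy come to at each? I will take them one level at a time, and I will finish each level before I leave it.

Energies are given in electronic energy at B3LYP-D3(BJ)/def2-SVP in the gas phase and a barrier is counted from the separated molecules, unless something else is named. I begin at the geometry's own level. In the calculation the step carries a barrier of 10.6 kcal/mol in electronic energy above the separated molecules at B3LYP-D3(BJ)/def2-SVP in the gas phase. Across the whole step, the calculation finds a reaction energy that comes to -44.4 kcal/mol in electronic energy between the separate, relaxed molecules of the two sides at B3LYP-D3(BJ)/def2-SVP in the gas phase. That pair is my base for every shift.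

Next comes B3LYP-D3(BJ)/def2-TZVP, which keeps the name of the geometry's level and changes the basis set. This single point yields a barrier of 13.6 kcal/mol in electronic energy above the separated molecules at B3LYP-D3(BJ)/def2-TZVP//B3LYP-D3(BJ)/def2-SVP in the gas phase. For the whole step I get a reaction energy that comes to -37.4 kcal/mol in electronic energy between the separate, relaxed molecules of the two sides at B3LYP-D3(BJ)/def2-TZVP//B3LYP-D3(BJ)/def2-SVP in the gas phase. Set against B3LYP-D3(BJ)/def2-SVP, B3LYP-D3(BJ)/def2-TZVP//B3LYP-D3(BJ)/def2-SVP raises the barrier, counted from the separated molecules, by 3.0 kcal/mol; both barriers are in electronic energy in the gas phase.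

What does B3LYP/6-31G(d) make of the step? The computed step carries a barrier of 19.0 kcal/mol in electronic energy above the separated molecules at B3LYP/6-31G(d)//B3LYP-D3(BJ)/def2-SVP in the gas phase. Its two ends lie apart by a reaction energy that comes to -35.7 kcal/mol in electronic energy between the separate, relaxed molecules of the two sides at B3LYP/6-31G(d)//B3LYP-D3(BJ)/def2-SVP in the gas phase. Set against B3LYP-D3(BJ)/def2-SVP, B3LYP/6-31G(d)//B3LYP-D3(BJ)/def2-SVP raises the barrier, counted from the separated molecules, by 8.4 kcal/mol; both barriers are in electronic energy in the gas phase.

One level remains. What about M06-2X/6-31G(d), which shares its basis set with the previous level? This single point comes out with a barrier of 13.2 kcal/mol in electronic energy above the separated molecules at M06-2X/6-31G(d)//B3LYP-D3(BJ)/def2-SVP in the gas phase. For the two ends I write down a reaction energy that comes to -50.6 kcal/mol in electronic energy between the separate, relaxed molecules of the two sides at M06-2X/6-31G(d)//B3LYP-D3(BJ)/def2-SVP in the gas phase. Set against B3LYP-D3(BJ)/def2-SVP, M06-2X/6-31G(d)//B3LYP-D3(BJ)/def2-SVP raises the barrier, counted from the separated molecules, by 2.6 kcal/mol; both barriers are in electronic energy in the gas phase. Outside that comparison, ωB97M-V/def2-TZVP, which benchmarks usually find more accurate, gives this step a barrier of 17.1 kcal/mol and a reaction energy of -46.8 kcal/mol on the same geometries.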